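In `COC(=O)c1ccc([CH2:8][S:6][S@@:5](C)=[O:9])cc1>>COC(=O)c1ccc([CH:8]=[S:6])cc1.C[S:5][OH:9]`, C8 is a methylene carbon on a benzene ring, and that ring holds a methyl ester group at the position opposite C8. C8 carries S6 and the hydrogen H8. S6 is bonded to S5, and S5 bears a methyl group and the doubly bonded O9. Across the arrow, the H8-O9 bond forms, while C8-H8 and S6-S5 break. C8-S6 gains double-bond character, and S5-O9 drops to a single bond. H8, C8, S6, S5 and O9 form a ring of five atoms at the transition state.

As drawn, from left to right, this step is a syn elimination of a thiosulfinate over five centres, giving a thiocarbonyl compound and a sulfenic acid.

How high is the saddle point of this step? And when one figure is quoted for it, what kind of energy, what level and what medium stand behind that figure?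

Throughout, barriers are counted from the reactant at its lowest located minimum; unless something else is named they are given in electronic energy, in the gas phase, at ωB97M-V/def2-TZVP//B3LYP-D3(BJ)/def2-SVP. On that footing the step faces a 25.4 kcal/mol barrier in electronic energy above the reactant at its lowest located minimum at ωB97M-V/def2-TZVP//B3LYP-D3(BJ)/def2-SVP in the gas phase.

Now the kind of energy changes while the saddle point stays the same. With zero-point energy included, the calculation arrives at a 21.7 kcal/mol barrier in electronic energy with zero-point energy above the reactant at its lowest located minimum at ωB97M-V/def2-TZVP//B3LYP-D3(BJ)/def2-SVP in the gas phase. Enthalpy brings a 21.6 kcal/mol barrier in enthalpy above the reactant at its lowest located minimum at ωB97M-V/def2-TZVP//B3LYP-D3(BJ)/def2-SVP in the gas phase. The harmonic free energy comes out as a 21.7 kcal/mol barrier in free energy (harmonic, 1 atm) above the reactant at its lowest located minimum at ωB97M-V/def2-TZVP//B3LYP-D3(BJ)/def2-SVP in the gas phase. Treating the low modes after Grimme yields a 21.7 kcal/mol barrier in free energy (low modes after Grimme, 1 atm) above the reactant at its lowest located minimum at ωB97M-V/def2-TZVP//B3LYP-D3(BJ)/def2-SVP in the gas phase.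

The standard state of a free energy for a dissolved species is the reference concentration at which that species is taken to be present. On the molar standard state, the harmonic treatment gives a 21.7 kcal/mol barrier in free energy (harmonic, 1 M) above the reactant at its lowest located minimum at ωB97M-V/def2-TZVP//B3LYP-D3(BJ)/def2-SVP in the gas phase. The low modes after Grimme, on that same standard state, give a 21.7 kcal/mol barrier in free energy (low modes after Grimme, 1 M) above the reactant at its lowest located minimum at ωB97M-V/def2-TZVP//B3LYP-D3(BJ)/def2-SVP in the gas phase.

The same ladder can also be climbed at the level that produced the geometries. There, going from electronic energy to enthalpy at B3LYP-D3(BJ)/def2-SVP in the gas phase lowers the barrier, counted from the reactant at its lowest located minimum, by 3.8 kcal/mol. On the same level, going from electronic energy to free energy (harmonic, 1 atm) at B3LYP-D3(BJ)/def2-SVP in the gas phase lowers the barrier, counted from the reactant at its lowest located minimum, by 3.7 kcal/mol.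

Next the geometries stay fixed and the electronic method changes. In the calculation, with the saddle point and the minima on both sides kept as optimised at B3LYP-D3(BJ)/def2-SVP, the barrier in electronic energy above the reactant at its lowest located minimum in the gas phase comes to 14.9 kcal/mol at B3LYP-D3(BJ)/def2-SVP, 20.3 kcal/mol at M06-2X/6-31G(d), 21.7 kcal/mol at ωB97X-D/6-311+G(d,p) and 25.4 kcal/mol at ωB97M-V/def2-TZVP. Set against the level of the geometry, one of these entries reads as a shift: in electronic energy in the gas phase, the change from B3LYP-D3(BJ)/def2-SVP to M06-2X/6-31G(d)//B3LYP-D3(BJ)/def2-SVP raises the barrier, counted from the reactant at its lowest located minimum, by 5.4 kcal/mol. The other entry comes out likewise: in electronic energy in the gas phase, the change from B3LYP-D3(BJ)/def2-SVP to ωB97X-D/6-311+G(d,p)//B3LYP-D3(BJ)/def2-SVP raises the barrier, counted from the reactant at its lowest located minimum, by 6.8 kcal/mol.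

Solvent comes last, through continuum models of two media. In the first case, going from the gas phase to a conductor-like polarizable continuum model of acetonitrile at B3LYP-D3(BJ)/def2-SVP, in electronic energy, moves the barrier, counted from the reactant at its lowest located minimum, by 0.0 kcal/mol, which counts as about the same. In the second, going from the gas phase to the SMD (solvation model based on density) continuum model of acetonitrile at B3LYP-D3(BJ)/def2-SVP, in electronic energy, moves the barrier, counted from the reactant at its lowest located minimum, by 0.6 kcal/mol, which counts as about the same. In the third case, going from the gas phase to a conductor-like polarizable continuum model of toluene at B3LYP-D3(BJ)/def2-SVP, in electronic energy, moves the barrier, counted from the reactant at its lowest located minimum, by 0.0 kcal/mol, which counts as about the same. In the fourth, going from the gas phase to the SMD (solvation model based on density) continuum model of toluene at B3LYP-D3(BJ)/def2-SVP, in electronic energy, moves the barrier, counted from the reactant at its lowest located minimum, by 0.5 kcal/mol, which counts as about the same.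

What remains is where the step leads, to `COC(=O)c1ccc(C=S)cc1` and `CSO`. The step has a 3.3 kcal/mol reaction energy in electronic energy between the minima at the two ends of the path at B3LYP-D3(BJ)/def2-SVP in the gas phase. It also has a 14.5 kcal/mol reaction energy in electronic energy between the minima at the two ends of the path at ωB97M-V/def2-TZVP//B3LYP-D3(BJ)/def2-SVP in the gas phase.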